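What sits where? In `N#CC[N:8]=[N+:7]=[N-:3]` the cyanomethyl group hangs on N8, N7 is the central nitrogen and N3 is the bare terminal nitrogen. In `CCO[C:9]#[CH:2]` the ethoxy group stands on C9 through its oxygen, and C2 carries a hydrogen. Each molecule thus offers two distinct ends, one with a substituent and one without.

What has to be known next is how many ways those ends can meet. There are two pairings, and both close a ring of five atoms. On the path called substituted carbon at terminal nitrogen, N8-C2 and N3-C9 form, and the product is `CCO[c:9]1[cH:2][n:8](CC#N)[n:7][n:3]1`, with the ethoxy group on a ring carbon joined to N3. On the path called substituted carbon at substituted nitrogen, N8-C9 and N3-C2 form, and the product is `CCOc1cnnn1CC#N`, with the ethoxy and cyanomethyl groups on neighbouring ring atoms. The starting molecules are the same, and the two paths differ in which end meets which. The drawings hold no energies at all, and energies are what has to be known. Any ranking made at this point is an expectation and has to be marked as one.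

What could be said before any calculation? The forecaster reasoned that C2 would be the nucleophilic end of the alkyne and C9 the electrophilic end. The forecaster reasoned that positive charge would build on C9. The forecaster argued that this charge would be best stabilized with C9 next to N8. The forecaster expected that the arrangement with the ethoxy carbon on the substituted nitrogen would have the lower barrier. The forecaster guessed a size for the penalty of the reversed arrangement.

What follows is electronic energy at ωB97M-V/def2-TZVP on geometries from B3LYP-D3(BJ)/def2-SVP in the gas phase wherever nothing else is named, with each barrier counted from the separated molecules. The blind forecast that the substituted carbon at substituted nitrogen path would have the lower barrier holds: the barrier in electronic energy above the separated molecules at ωB97M-V/def2-TZVP//B3LYP-D3(BJ)/def2-SVP in the gas phase on the substituted carbon at substituted nitrogen path, 16.8 kcal/mol, is lower than that on the substituted carbon at terminal nitrogen path, 20.9 kcal/mol. On the size of the difference, the blind forecast of 2.5 kcal/mol for the gap by which the substituted carbon at substituted nitrogen path would lie below the other, both barriers taken in electronic energy above the separated molecules at ωB97M-V/def2-TZVP//B3LYP-D3(BJ)/def2-SVP in the gas phase, came out 1.6 kcal/mol too small, which counts as a hit.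

A sceptic wants that gap stated on its own. The barrier in electronic energy above the separated molecules at ωB97M-V/def2-TZVP//B3LYP-D3(BJ)/def2-SVP in the gas phase of the substituted carbon at substituted nitrogen path lies 4.1 kcal/mol below that of the substituted carbon at terminal nitrogen path. The substituted carbon at substituted nitrogen path is favoured over the substituted carbon at terminal nitrogen path, of the paths computed.

Does the difference already stand in the products? Now the reaction energies. The reaction energy in electronic energy between the separate, relaxed molecules of the two sides at ωB97M-V/def2-TZVP//B3LYP-D3(BJ)/def2-SVP in the gas phase on the substituted carbon at terminal nitrogen path, -81.1 kcal/mol, and that on the substituted carbon at substituted nitrogen path, -81.0 kcal/mol, are about the same.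

Is the order tied to one method? What do the energies from the geometry method give for the same pair? The barrier in electronic energy above the separated molecules at B3LYP-D3(BJ)/def2-SVP in the gas phase on the substituted carbon at terminal nitrogen path, 14.3 kcal/mol, is higher than that on the substituted carbon at substituted nitrogen path, 11.5 kcal/mol.

Next come the transition states themselves. What has to be known there is how far the new bonds have come on each path, and what the reacting atoms carry. Each path has two new bonds to report, and the partners differ: on one path N8 meets C2, on the other N8 meets C9. Two terms need fixing beforehand: by bond order is meant the Wiberg bond order in the IAO basis, by charge the IAO charge, at B3LYP-D3(BJ)/def2-SVP.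

The optimised saddle point of one path has N8-C2 at 2.18 Å and N3-C9 at 2.31 Å at the transition state of the substituted carbon at terminal nitrogen path. Its rival has N8-C9 at 2.14 Å and N3-C2 at 2.29 Å at the transition state of the substituted carbon at substituted nitrogen path. Does a gap between two lengths mean that one bond has got further than its partner? At the transition state of the substituted carbon at terminal nitrogen path, N8-C2 and N3-C9 are about equally far along. Likewise, at the transition state of the substituted carbon at substituted nitrogen path, N8-C9 and N3-C2 are about equally far along.

Where do these saddle points lie on their paths? The transition state is early in both paths.

Now the azide ends. Take N8, the atom bearing the cyanomethyl group: the charge on N8 at the transition state of the substituted carbon at terminal nitrogen path, -0.20 e, and that at the transition state of the substituted carbon at substituted nitrogen path, -0.20 e, are about the same. Then N3, the bare end of the azide: the charge on N3 at the transition state of the substituted carbon at substituted nitrogen path, -0.11 e, is more positive than that at the transition state of the substituted carbon at terminal nitrogen path, -0.16 e.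

Does the charge on N3 at the transition state go along with the barrier here?

In this pair the lower barrier in electronic energy above the separated molecules at ωB97M-V/def2-TZVP//B3LYP-D3(BJ)/def2-SVP in the gas phase goes with the less negative charge on N3 at the transition state.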